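`COC(=O)[CH-:9][N+:4](=O)[O-].N#C/[CH:5]=[CH:2]\C#N`

Look first at what sits around the reacting atoms. C9 bears the formal negative charge, and it is bonded to a nitro group through N4 and to a methyl ester group. C5 and C2 are the two carbons of a double bond, and each of them carries one cyano group, drawn cis across that bond. Here is the whole step as drawn: `COC(=O)[CH-:9][N+:4](=O)[O-].N#C/[CH:5]=[CH:2]\C#N>>COC(=O)[C@H:9]([N+:4](=O)[O-])[C@@H:5](C#N)[CH:2]=C=[N-]`. What changes? C9-C5 forms, and C5-C2 drops to a single bond. On the product side C2 is doubly bonded to its cyano carbon, that carbon's triple bond to nitrogen has dropped to a double bond, and the negative charge is drawn on the nitrogen at that end. As drawn, from left to right, this step is a conjugate addition to an unsaturated nitrile.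

How hard should this new bond be to make? The forecaster reasoned that the nitro and ester groups would pull charge out of C9. It thought the lone pair there would be only modestly available. It mistakenly expected the two cyano groups to polarise the double bond strongly; in this symmetric alkene they make both carbons equally electron-poor. The forecaster reasoned that the approach would give up part of the delocalization at C9. It expected the delocalization into the cyano group at C2 to be only partly built up at the transition state. To the forecaster, a very good acceptor was meeting a weak nucleophile here. It also expected some cost from setting up two adjacent stereocentres.

And the energy of the whole step? The forecaster reasoned that trading a pi bond for a sigma bond would be favourable by itself. It expected the charge to end up less well stabilised on a single cyano group than on the nitro and ester groups. It also expected a small cost from joining the two substituted carbons. The forecaster concluded that the product side should lie under the separated molecules.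

Now to the calculation. Energies are given in electronic energy at ωB97M-V/def2-TZVP//B3LYP-D3(BJ)/ma-def2-SVP (with p functions on hydrogen) in a conductor-like polarizable continuum model of dimethyl sulfoxide, unless something else is named, and a barrier is counted from the separated molecules; the geometries were optimised in that medium too. How high is the saddle point? The first number on your ladder is a barrier in electronic energy above the separated molecules at ωB97M-V/def2-TZVP//B3LYP-D3(BJ)/ma-def2-SVP (with p functions on hydrogen) in a conductor-like polarizable continuum model of dimethyl sulfoxide that comes to 6.9 kcal/mol. The blind forecast of 13.0 kcal/mol for the barrier in electronic energy above the separated molecules at ωB97M-V/def2-TZVP//B3LYP-D3(BJ)/ma-def2-SVP (with p functions on hydrogen) in a conductor-like polarizable continuum model of dimethyl sulfoxide lies 6.1 kcal/mol over the calculated value.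

Walk on up through the kinds of energy. Next you meet a barrier in electronic energy with zero-point energy above the separated molecules at ωB97M-V/def2-TZVP//B3LYP-D3(BJ)/ma-def2-SVP (with p functions on hydrogen) in a conductor-like polarizable continuum model of dimethyl sulfoxide that comes to 7.9 kcal/mol. Then comes a barrier in enthalpy above the separated molecules at ωB97M-V/def2-TZVP//B3LYP-D3(BJ)/ma-def2-SVP (with p functions on hydrogen) in a conductor-like polarizable continuum model of dimethyl sulfoxide that comes to 7.7 kcal/mol. The next rung is the one that enters a rate: the cost of reaching the transition state once heat and disorder are both weighed. The calculation reports a barrier in free energy (harmonic, 1 atm) above the separated molecules at ωB97M-V/def2-TZVP//B3LYP-D3(BJ)/ma-def2-SVP (with p functions on hydrogen) in a conductor-like polarizable continuum model of dimethyl sulfoxide that comes to 19.6 kcal/mol. Change the treatment of the low modes and you have a barrier in free energy (low modes after Grimme, 1 atm) above the separated molecules at ωB97M-V/def2-TZVP//B3LYP-D3(BJ)/ma-def2-SVP (with p functions on hydrogen) in a conductor-like polarizable continuum model of dimethyl sulfoxide that comes to 20.9 kcal/mol. What about the standard state? Here you find a barrier in free energy (harmonic, 1 M) above the separated molecules at ωB97M-V/def2-TZVP//B3LYP-D3(BJ)/ma-def2-SVP (with p functions on hydrogen) in a conductor-like polarizable continuum model of dimethyl sulfoxide that comes to 17.8 kcal/mol, beside a barrier in free energy (low modes after Grimme, 1 M) above the separated molecules at ωB97M-V/def2-TZVP//B3LYP-D3(BJ)/ma-def2-SVP (with p functions on hydrogen) in a conductor-like polarizable continuum model of dimethyl sulfoxide that comes to 19.0 kcal/mol.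

So far every count has begun at the separated molecules. Where else can you begin? Begin at the complex and you read a barrier in electronic energy above the complex of the two partners at ωB97M-V/def2-TZVP//B3LYP-D3(BJ)/ma-def2-SVP (with p functions on hydrogen) in a conductor-like polarizable continuum model of dimethyl sulfoxide that comes to 13.5 kcal/mol. The free-energy counterpart from that start is a barrier in free energy (low modes after Grimme, 1 atm) above the complex of the two partners at ωB97M-V/def2-TZVP//B3LYP-D3(BJ)/ma-def2-SVP (with p functions on hydrogen) in a conductor-like polarizable continuum model of dimethyl sulfoxide that comes to 14.7 kcal/mol. Counted from the complex of the two partners the barrier in electronic energy at B3LYP-D3(BJ)/ma-def2-SVP (with p functions on hydrogen) in a conductor-like polarizable continuum model of dimethyl sulfoxide is 6.4 kcal/mol higher than counted from the separated molecules. The depth of the complex is no sharp number here: in a double-zeta basis close partners borrow each other's basis functions, and that lowers both the complex and the transition state by a few kcal/mol against the separated molecules.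

Where does the step lead? The step shows a 7.2 kcal/mol reaction energy in electronic energy between the minima at the two ends of the path at ωB97M-V/def2-TZVP//B3LYP-D3(BJ)/ma-def2-SVP (with p functions on hydrogen) in a conductor-like polarizable continuum model of dimethyl sulfoxide. It also shows an 11.3 kcal/mol reaction energy in electronic energy between the minima at the two ends of the path at B3LYP-D3(BJ)/ma-def2-SVP (with p functions on hydrogen) in a conductor-like polarizable continuum model of dimethyl sulfoxide. The calculation adds a -1.6 kcal/mol reaction energy in electronic energy between the separate, relaxed molecules of the two sides at ωB97M-V/def2-TZVP//B3LYP-D3(BJ)/ma-def2-SVP (with p functions on hydrogen) in a conductor-like polarizable continuum model of dimethyl sulfoxide. The blind forecast of -4.0 kcal/mol for the reaction energy in electronic energy between the separate, relaxed molecules of the two sides at ωB97M-V/def2-TZVP//B3LYP-D3(BJ)/ma-def2-SVP (with p functions on hydrogen) in a conductor-like polarizable continuum model of dimethyl sulfoxide lies 2.4 kcal/mol under the calculated value.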